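Start with the drawing and with what sits on the reacting atoms: `Fc1ccc(/[CH:5]=[CH:4]/[CH:9]=[CH2:3])cc1.FC[CH:6]=[O:1]>>FC[C@H:6]1[CH2:3][CH:9]=[CH:4][C@H:5](c2ccc(F)cc2)[O:1]1`. C5 carries the fluorophenyl ring and stands at one end of the diene. C3, at the other end, is a bare methylene. C4 and C9 between them carry only hydrogen. C6 is the aldehyde carbon with the fluoromethyl group on it, and O1 is its oxygen. As drawn, from left to right, this step is a hetero-Diels-Alder reaction of a diene with a heterodienophile. C3-C6 forms and C5-O1 forms. C9-C4 rises to a double bond, C3-C9 drops to a single bond, C4-C5 drops to a single bond and C6-O1 drops to a single bond. The product is a six-membered ring holding one oxygen.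

The forecaster reasoned that the fluoromethyl group would make this aldehyde more reactive than a plain one. It expected the barrier to be set by the strong carbonyl pi bond and by a diene forced into a planar cisoid form, with conjugation to the aryl ring lost. The forecaster reasoned that trading two pi bonds for two new single bonds should release energy. It expected less release than from an all-carbon ring closure, since the carbonyl pi bond would cost more than an alkene pi bond and the product would give up the aryl-diene conjugation.

To put figures on the step, unless the sentence names something else, read every energy as electronic energy at ωB97M-V/def2-TZVP on geometries from B3LYP-D3(BJ)/def2-SVP in the gas phase and every barrier as measured from the separated molecules. The path computed for this step runs through the exo saddle point. The calculation arrives at a barrier that comes to 21.5 kcal/mol in electronic energy above the separated molecules at ωB97M-V/def2-TZVP//B3LYP-D3(BJ)/def2-SVP in the gas phase. The blind forecast of 25.0 kcal/mol for the barrier in electronic energy above the separated molecules at ωB97M-V/def2-TZVP//B3LYP-D3(BJ)/def2-SVP in the gas phase turned out 3.5 kcal/mol too high.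

That figure is only the bare electronic one. Counting zero-point energy gives a barrier that comes to 24.0 kcal/mol in electronic energy with zero-point energy above the separated molecules at ωB97M-V/def2-TZVP//B3LYP-D3(BJ)/def2-SVP in the gas phase. Next in line is enthalpy, with a barrier that comes to 22.9 kcal/mol in enthalpy above the separated molecules at ωB97M-V/def2-TZVP//B3LYP-D3(BJ)/def2-SVP in the gas phase. Free energy comes after that, as a barrier that comes to 37.1 kcal/mol in free energy (harmonic, 1 atm) above the separated molecules at ωB97M-V/def2-TZVP//B3LYP-D3(BJ)/def2-SVP in the gas phase. The Grimme treatment of low modes gives each vibration an entropy between that of a harmonic oscillator and that of a free rotor, closer to the rotor the softer the vibration, while zero-point energy and enthalpy stay harmonic. That treatment delivers a barrier that comes to 37.9 kcal/mol in free energy (low modes after Grimme, 1 atm) above the separated molecules at ωB97M-V/def2-TZVP//B3LYP-D3(BJ)/def2-SVP in the gas phase. Moving the standard state gives a barrier that comes to 35.2 kcal/mol in free energy (harmonic, 1 M) above the separated molecules at ωB97M-V/def2-TZVP//B3LYP-D3(BJ)/def2-SVP in the gas phase. With the Grimme low modes it gives a barrier that comes to 36.0 kcal/mol in free energy (low modes after Grimme, 1 M) above the separated molecules at ωB97M-V/def2-TZVP//B3LYP-D3(BJ)/def2-SVP in the gas phase.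

Now keep the structures and change the method: the barrier in electronic energy above the separated molecules in the gas phase, always with the saddle point and the minima on both sides as optimised at B3LYP-D3(BJ)/def2-SVP, comes to 16.2 kcal/mol at B3LYP-D3(BJ)/def2-SVP, 22.4 kcal/mol at B3LYP/6-31G(d), 19.9 kcal/mol at B3LYP-D3(BJ)/def2-TZVP, 21.2 kcal/mol at ωB97X-D/6-311+G(d,p) and 21.5 kcal/mol at ωB97M-V/def2-TZVP. Taken one at a time, in electronic energy in the gas phase, the change from B3LYP-D3(BJ)/def2-SVP to B3LYP/6-31G(d)//B3LYP-D3(BJ)/def2-SVP raises the barrier, counted from the separated molecules, by 6.2 kcal/mol. Likewise, in electronic energy in the gas phase, the change from B3LYP-D3(BJ)/def2-SVP to B3LYP-D3(BJ)/def2-TZVP//B3LYP-D3(BJ)/def2-SVP raises the barrier, counted from the separated molecules, by 3.7 kcal/mol. The third comparison runs the same way: in electronic energy in the gas phase, the change from B3LYP-D3(BJ)/def2-SVP to ωB97X-D/6-311+G(d,p)//B3LYP-D3(BJ)/def2-SVP raises the barrier, counted from the separated molecules, by 5.0 kcal/mol.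

That leaves where the step leads. The path ends with a reaction energy that comes to -26.3 kcal/mol in electronic energy between the minima at the two ends of the path at ωB97M-V/def2-TZVP//B3LYP-D3(BJ)/def2-SVP in the gas phase. The geometry's own method has a reaction energy that comes to -22.5 kcal/mol in electronic energy between the minima at the two ends of the path at B3LYP-D3(BJ)/def2-SVP in the gas phase. The separate molecules give a reaction energy that comes to -28.1 kcal/mol in electronic energy between the separate, relaxed molecules of the two sides at ωB97M-V/def2-TZVP//B3LYP-D3(BJ)/def2-SVP in the gas phase. The blind forecast of -20.0 kcal/mol for the reaction energy in electronic energy between the separate, relaxed molecules of the two sides at ωB97M-V/def2-TZVP//B3LYP-D3(BJ)/def2-SVP in the gas phase turned out 8.1 kcal/mol too high.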